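Question: what path does the step `N#Cc1ccc([C@H:4]2[CH:5]=[CH:2][CH2:7][CH:8]=[CH:1]2)cc1>>N#Cc1ccc(-[c:4]2[cH:5][cH:2][cH:7][cH:8][cH:1]2)cc1.[H][H]` take, and where on that path does the transition state lie?

Answer. Start at the reactant end, with the structure of the reactant. Its six-membered ring runs C4, C5, C2, C7, C8, C1 and back to C4. C4 and C7 are the two saturated ring carbons, linked through C5 and C2 on one side and through C1 and C8 on the other. The remaining four ring atoms carry the two double bonds, C5-C2 and C8-C1. C4 bears H4 and a benzene ring with a cyano group at the position opposite the link. C7 bears two hydrogens, and H7 is the one that leaves. The benzene ring and its cyano group are drawn the same on both sides of the arrow.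

As drawn, from left to right, this step is a loss of dihydrogen from a cyclohexa-1,4-diene to an arene.

The arrow can be read bond by bond. H4-C4 and C7-H7 break, and H4-H7 forms. In the ring, C4-C5, C4-C1, C2-C7 and C7-C8 are drawn single in the reactant, C5-C2 and C8-C1 double, and all six belong to the arene ring of the product. In that product, C4 carries the link to the benzene ring and no hydrogen.

What stands open is this. How high is the climb? Where on the path does the transition state lie? How far has each bond come there? Do H4-C4 and C7-H7 change together or one after the other?

To follow these questions, energies and bond orders need a common measure. The level is B3LYP-D3(BJ)/def2-SVP in the gas phase and the energies are given in electronic energy, unless something else is named; a barrier is counted from the minimum at the reactant end of the path. By bond order is meant the Wiberg bond order in the IAO basis, by charge the IAO charge.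

The atoms to watch are H4 and H7 on their carbons C4 and C7, along with the gap that separates the two hydrogens. In the calculation, at 2% of the stretch of the path in which the bonds change the electronic energy at B3LYP-D3(BJ)/def2-SVP in the gas phase is 21.6 kcal/mol above the minimum at the reactant end of the path, with H4-H7 at 1.65 Å (bond order 0.03), H4-C4 at 1.14 Å (0.85), C7-H7 at 1.14 Å (0.87).

Next comes the top of the climb. Where does it stand? The transition state lies at 36% of the stretch of the path in which the bonds change. The same atoms are the ones to read at this saddle point. There, at 36% of the stretch of the path in which the bonds change the electronic energy at B3LYP-D3(BJ)/def2-SVP in the gas phase is 45.4 kcal/mol above the minimum at the reactant end of the path, with H4-H7 at 1.05 Å (bond order 0.40), H4-C4 at 1.50 Å (0.46), C7-H7 at 1.46 Å (0.49). Judged by how far the bond changes have come, the transition state is central.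

How high is this saddle point? The climb comes out as a barrier of 45.4 kcal/mol in electronic energy above the minimum at the reactant end of the path at B3LYP-D3(BJ)/def2-SVP in the gas phase. Beside it stands a barrier of 48.8 kcal/mol in electronic energy above the minimum at the reactant end of the path at ωB97M-V/def2-TZVP//B3LYP-D3(BJ)/def2-SVP in the gas phase.

Which of the two breaking bonds has come further at the transition state? At the transition state, H4-C4 and C7-H7 are about equally far along.

And over the whole path, what is the relation between these two bonds? Along the path H4-C4 and C7-H7 change together. Along the path the bonds change in one stage. Each of the three bonds to hydrogen can be placed on the stretch. H4-C4 reaches half of its change at 36% of the stretch of the path in which the bonds change, and C7-H7 reaches half of its change at 37% of that stretch. For the bond that forms, H4-H7 reaches half of its change at 41% of that stretch.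

One point beyond the saddle point remains to be read, with the same three bonds in view. At 50% of the stretch of the path in which the bonds change the electronic energy at B3LYP-D3(BJ)/def2-SVP in the gas phase is 41.9 kcal/mol above the minimum at the reactant end of the path, with H4-H7 at 0.89 Å (bond order 0.65), H4-C4 at 1.66 Å (0.25), C7-H7 at 1.63 Å (0.27).

The point at 50% of that stretch is not the path's end: its energy stands 48.1 kcal/mol above the minimum at the product end of the path. The step has a reaction energy in electronic energy between the minima at the two ends of the path at B3LYP-D3(BJ)/def2-SVP in the gas phase that comes to -6.2 kcal/mol.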